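Picture what the forecaster had on the desk: the drawn structures, the list of bonds that change, and the question. What was missing? Every number of the calculation. Here is the step itself: `[H]/N=[C:6](\C)[C:7](C)(OO)[OH:4]>>[H]/N=[CH:6]\C.C[C:7](OO)=[O:4]`. Read it with me. In the reactant `[H]/N=[C:6](\C)[C:7](C)([OH:4])OO`, C7 carries a methyl group, a hydroperoxy group, the hydroxyl oxygen O4 with its hydrogen H4, and the imine carbon C6. On the product side you find two molecules, `[H]/N=[CH:6]\C` and `C[C:7](=[O:4])OO`. So C7-C6 breaks, O4-H4 breaks, and C6-H4 forms. C7-O4 rises to a double bond. The reacting atoms O4, C7, C6 and H4 form a ring of four atoms at the transition state.

How did the forecaster get from there to a barrier? The forecaster reasoned that a ring this small would hand the hydrogen over at a poor angle. It thought that C6 would be a reluctant taker of H4, since that carbon was judged not basic and tied up in a double bond. The forecaster assumed that four-centre eliminations of this type should come with high barriers. Two things, the forecaster argued, should bring the value down within that range. The forecaster pictured the departing fragment as carrying a developing lone pair on a trigonal carbon, and it reasoned that such a carbon would hold the pair better than an alkyl carbon would. The forecaster thought that the hydroperoxy oxygen would help C7 bear a growing positive charge.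

And the geometry? The forecaster expected C7-C6 to be stretched a good deal at the saddle point. It thought that H4 would be caught between O4 and C6. The forecaster judged that the reaction energy would be small, and it concluded that the transition state should be central.

Bond orders (Wiberg, IAO basis) and IAO charges are ours, at B3LYP-D3(BJ)/def2-SVP on the geometries of the RGD1 data set. The saddle point and the energies are that set's own: electronic energies at B3LYP-D3/TZVP in the gas phase, each side as the set optimised it, each molecule on its own. The set assigned the saddle point to this reaction with a trained classifier, and it reports no path followed from it at a DFT level.

Take the carbon-carbon bond to begin with. The optimised saddle point has C7-C6 at 2.10 Å at the transition state. On that distance, the forecast of 2.00 Å for C7-C6 was 0.10 Å too short, which counts as a hit. Where is the hydrogen? You find C6-H4 at 1.46 Å and O4-H4 at 1.25 Å. For the new bond to carbon: the forecast of 1.40 Å for C6-H4 was 0.06 Å too short, which counts as a hit.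

Lengths are one way to look at this picture; bond orders are another. The analysis shows C7-C6 with a bond order of 0.34 and C6-H4 with a bond order of 0.30. Set the two breaking bonds side by side: the bond order of O4-H4 at the transition state, 0.34, and that of C7-C6, 0.34, are about the same. The carbonyl in the making appears as C7-O4 with a bond order of 1.12 at the transition state.

How far has each bond come? In shares of the change between reactant and product, C7-C6 has made 63% of its change in bond order, and O4-H4 has made 60% of its change in bond order. Then the forming bond: C6-H4 has made 32% of its change in bond order. Averaged, the three forming and breaking bonds have made 52% of their change in bond order on average. The spread among them is expressed as a synchronicity of 0.81 at the transition state. The blind forecast that the transition state would be central holds: the saddle point is central.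

Now the energies. What do the two sides differ by? The data set has a reaction energy of -0.3 kcal/mol. For the back reaction you get a 76.4 kcal/mol reverse barrier above the separate products. The forward direction shows a barrier above the reactant that comes to 76.0 kcal/mol. Here the blind forecast of 60.0 kcal/mol for the barrier was 16.0 kcal/mol too low.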